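Which bonds have to break, and which have to change, in `CCC[C@H:1]1[CH2:4][C:2](=O)[CH2:8]1>>CCC[CH:1]=[CH2:8].O=[C:2]=[CH2:4]`? C4-C1 and C8-C2 break, C4-C2 rises to a double bond, and C1-C8 rises to a double bond.

As drawn, from left to right, this step is a [2+2] cycloreversion of a cyclobutanone to a ketene and an alkene.

What is the molecule on the left? The cyclobutanone `CCC[CH:1]1[CH2:4][C:2](=O)[CH2:8]1` has a four-membered carbon ring. Its ring atoms run C1, C4, C2, C8 and back to C1. C4-C1 and C8-C2 are opposite sides of that ring and share no atom.

What sits at these atoms? C2 is the carbonyl carbon and carries the oxygen. C4 and C8 are its two ring neighbours, each a methylene carbon with two hydrogens. C1 carries a propyl group and one hydrogen.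

What stands on the right? There are two separate molecules. The alkene `[CH2:8]=[CH:1]CCC` holds C1 and C8, with C8 as its methylene end. The ketene `[CH2:4]=[C:2]=O` holds C2 and C4, with the oxygen on C2 and C4 as its methylene end.

The geometries come from B3LYP-D3(BJ)/def2-SVP and stay the same at both levels; reaction energies are differences between the separate, relaxed molecules of the two sides; electronic energies in the gas phase are used throughout.

The reaction energy of this step is 27.1 kcal/mol at B3LYP-D3(BJ)/def2-SVP, 20.7 kcal/mol at B3LYP-D3(BJ)/def2-TZVP: the reaction energy shifts by -6.4 kcal/mol.

For this class (53 counted steps), the median shift is -6.6 kcal/mol and eight of ten fall between -7.3 kcal/mol and -6.1 kcal/mol; this step, one of those counted, lies inside that span.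

On a further step of the class, its reaction energy at B3LYP-D3(BJ)/def2-SVP less 6.6 kcal/mol stands for the one at B3LYP-D3(BJ)/def2-TZVP, give or take 0.7 kcal/mol, that span's farthest reach from its median; the margin tells how well the one level can stand in for the other in this class, not how accurate either is.

Worked on this step, 27.1 kcal/mol less 6.6 kcal/mol makes 20.5 kcal/mol; the value computed at B3LYP-D3(BJ)/def2-TZVP is 20.7 kcal/mol; the difference, 0.2 kcal/mol, is inside the margin.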